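`C/[C:9](=[CH:1]/[CH3:4])[NH:10][CH:8](N)[NH2:3]`

Notes to self on this ammonia loss. C8 bears two amino groups, one of them N3, and it is also bonded to N10. N10 links C8 to C9, and C9 carries a methyl group and a double bond to C1. C1 in turn holds the methyl carbon C4, and H4 is one of the hydrogens on C4. As drawn: `C/[C:9](=[CH:1]/[CH3:4])[NH:10][CH:8](N)[NH2:3]>>C/[C:9]([CH:1]=[CH2:4])=[NH+:10]\[CH-:8]N.[NH3:3]`. Reading the two sides: C4-H4 breaks, C8-N3 breaks and N3-H4 forms, so N3 leaves as ammonia carrying H4. C4-C1 and C9-N10 rise to double bonds and C9-C1 drops to a single bond. The other product has formal charges, plus on N10 and minus on C8, and C8 keeps one amino group.

From the structures alone, the forecaster pictured one cyclic rearrangement that would carry H4 from C4 to N3 while C8-N3 broke. The forecaster judged the dipolar product far less stable than the reactant, so the transition state should come late. It reasoned that C4-H4 would stretch before C8-N3 responded, on the mistaken premise that negative charge from C4 could spread through the enamine to N10; that nitrogen is a lone-pair donor, and resonance carries such a charge only as far as C9. The forecaster argued that the carbon-nitrogen bond here was a poor leaving bond on its own, and that N3 would become an acceptor only once H4 came close. It concluded that hydrogen transfer should run ahead of the cleavage. Both changes were thought to be tied into one cyclic rearrangement, so a single concerted stage through one transition state was expected. The forecaster concluded that a cyclic hydrogen shift creating a dipolar product should face a high barrier.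

Now the path. Unless something else is named, an energy here is an electronic energy at B3LYP-D3(BJ)/def2-SVP in the gas phase, and a barrier is counted from the minimum at the reactant end of the path. Bond orders are Wiberg bond orders in the IAO basis. The atoms to watch are H4, C4, N3 and C8. 25% into the stretch of the path in which the bonds change, the electronic energy at B3LYP-D3(BJ)/def2-SVP in the gas phase stands at 34.9 kcal/mol above the minimum at the reactant end of the path; N3-H4 is 1.70 Å long (bond order 0.13), C8-N3 is 1.83 Å long (0.73), C4-H4 is 1.12 Å long (0.79).

Where does the transition state lie? The transition state comes at 44% of the stretch of the path in which the bonds change. On that position, the blind forecast that the transition state would be late holds: judged by how far the bond changes have come, the transition state is late. The saddle point stands at a barrier of 55.4 kcal/mol in electronic energy above the minimum at the reactant end of the path at B3LYP-D3(BJ)/def2-SVP in the gas phase, with a barrier of 62.7 kcal/mol in electronic energy above the minimum at the reactant end of the path at ωB97M-V/def2-TZVP//B3LYP-D3(BJ)/def2-SVP in the gas phase next to it. For the height of the climb, the blind forecast of 48.0 kcal/mol for the barrier in electronic energy above the minimum at the reactant end of the path at B3LYP-D3(BJ)/def2-SVP in the gas phase lies 7.4 kcal/mol under the calculated value.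

Do C4-H4 and N3-H4 change together or one after the other? Along the path C4-H4 and N3-H4 change together. The blind forecast that C4-H4 would change before C8-N3 along the path meets numbers that point both ways: they put C8-N3 ahead early on and C4-H4 ahead just past the saddle point, and neither leads by enough on every measure for a firm call. Regarding the shape of the whole path, the forecast that the path would run in one stage holds: the path has a single stage.

Past the saddle point, return to H4 and C8-N3. 50% into the stretch of the path in which the bonds change, the electronic energy at B3LYP-D3(BJ)/def2-SVP in the gas phase stands at 55.0 kcal/mol above the minimum at the reactant end of the path; N3-H4 is 1.09 Å long (bond order 0.71), C8-N3 is 2.03 Å long (0.38), C4-H4 is 1.76 Å long (0.18). At 50% of that stretch the path is not yet at its end: the energy there lies 25.6 kcal/mol above the minimum at the product end of the path. Then comes a reaction energy of 29.4 kcal/mol in electronic energy between the minima at the two ends of the path at B3LYP-D3(BJ)/def2-SVP in the gas phase. On the same geometries the more reliable ωB97M-V/def2-TZVP gives this step a reaction energy of +40.1 kcal/mol.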